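`C/[N:6]=[N+:1](\C)[N-:2]C(=O)C(F)(F)F.Cl[C:8]#[CH:5]>>C[N:6]1[N:1](C)[N:2](C(=O)C(F)(F)F)[CH:5]=[C:8]1Cl`

`C/[N:6]=[N+:1](\C)[N-:2]c1cccc(Cl)c1.Cl[C:8]#[CH:5]>>C[N:6]1[N:1](C)[N:2](c2cccc(Cl)c2)[CH:5]=[C:8]1Cl`

Each of the two reactions drawn here, read from left to right, is a 1,3-dipolar cycloaddition of an azimine to an alkyne.

The two structures differ at one position: N2 of the azimine bears a trifluoroacetyl group in the trifluoroacetyl member and a 3-chlorophenyl group in the 3-chlorophenyl member. The trifluoroacetyl group is joined to N2 through its carbonyl carbon, which also carries a trifluoromethyl group. The 3-chlorophenyl group is joined to N2 through a carbon of a benzene ring, with chlorine at the meta position to that carbon. The azimine is an open chain of three nitrogens, N6, N1 and N2. N6 and N1 each carry a methyl group, N6-N1 is drawn as a double bond, N1 bears a formal positive charge and N2 a formal negative charge. The partner in both members is chloroacetylene, with chlorine on C8 and hydrogen on C5, the two carbons joined by the triple bond C8-C5. Two bonds form in each reaction, N6-C8 and N2-C5, and no bond breaks. In the drawn products N6-N1 is a single bond, C8-C5 is a double bond, and the formal charges are gone. The changed group stands on N2, one of the two azimine atoms that gain a new bond. Each product is a neutral five-membered ring of N6, N1, N2, C5 and C8, with chlorine on C8, hydrogen on C5, methyl groups on N6 and N1, and the trifluoroacetyl or 3-chlorophenyl group on N2.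

A gap is called only where it is larger than 1.0 kcal/mol; the numbers compared are electronic energies at B3LYP-D3(BJ)/def2-SVP; both media are asked on one set of geometries, optimised in the gas phase; the two barriers have one kind of zero: the separated molecules.

In the gas phase, the trifluoroacetyl member has a barrier of 6.3 kcal/mol and the 3-chlorophenyl member one of 11.5 kcal/mol: the trifluoroacetyl member has the lower one, by 5.2 kcal/mol.

In a conductor-like polarizable continuum model of toluene the barrier is 9.3 kcal/mol for the trifluoroacetyl member and 12.8 kcal/mol for the 3-chlorophenyl member; the gap is 3.5 kcal/mol, and the lower barrier is the trifluoroacetyl member's.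

The barriers move by +3.0 kcal/mol for the trifluoroacetyl member and by +1.3 kcal/mol for the 3-chlorophenyl member between the gas phase and the conductor-like model of toluene; with its sign, as the 3-chlorophenyl member's barrier less the trifluoroacetyl member's, the gap reads +5.2 kcal/mol and then +3.5 kcal/mol: a move of 1.7 kcal/mol.

Over 532 counted pairs, made of 359 reactions of this class, the median size of a barrier's move is 2.0 kcal/mol, that of a gap's move 0.6 kcal/mol; 1.2 kcal/mol or less holds for eight of ten gaps; counted over the 355 pairs whose gap is called in the gas phase: the same order in the conductor-like model of toluene in 325, the other order in 2, too close to call in 28; this pair is one of those counted.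

If a further pair of this class is in question, the gap in the gas phase carries over to the conductor-like model of toluene as it is, within 1.2 kcal/mol in eight cases of ten; the barriers themselves move at least twice as far: 2.0 kcal/mol in the median against 0.6 kcal/mol; none of these numbers says how accurate the continuum model is.

The gap of this pair moves by 1.7 kcal/mol, which lies beyond the 1.2 kcal/mol of eight in ten; and the order stands: the lower barrier is the trifluoroacetyl member's in the gas phase and in the conductor-like model of toluene.

How often such an estimate holds was counted on some computed cases of the class; for further cases it may hold less often.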